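The case under discussion is `[c:5]1(-[c:9]2[cH:6]c[c:4]([n:3]2-[c:10]2[c:1](ccc(Cl)[cH:12]2)[O:2]Cc2ccccc2)[CH3:11])cc(cc[cH:7]1)C(O)=O`. Energies and structures were obtained with OrbMol v2, a neural network potential. Start and end are drawn alike, with every bond kept, and all labels below refer to this one drawing. The walk begins at the carboxylic acid group at one end. That group sits on a benzene ring, and the ring atom C5, meta to the acid carbon, is bonded to C9 of a pyrrole ring. Inside the pyrrole, C9 and C4 flank N3, and C6 is bonded to C9. From N3 the path continues through N3-C10 into a second benzene ring. This ring carries a chlorine atom on the atom beyond C12, and a benzyl group on O2, which ends in a benzene ring of its own. The walk stops at N3-C10, the moving part.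

The step is a turn about the bond that joins two aromatic rings, by way of the flat form. Of the four atoms beside the axis, C4 bears a methyl group, C9 bears an aryl ring, C1 bears an ether oxygen and C12 bears a hydrogen.

The drawing leaves several questions open. Which atoms meet as the rings pass through the plane? How far does the angle between the rings travel? Does the axis stretch, and does the angle at N3 open? Which contacts tighten on each edge? Does the group on C9 stay still meanwhile? What does the passage cost in each direction, and do the two forms have equal energy?

The geometry comes first. In the flat form C4 lines up with C12, and C9 with C1. At the saddle point the angle between the two ring planes comes to 12°; it is about 70° in the form it leaves and about 65° in the form it reaches. The torsion C4-N3-C10-C1 measures -173° at the saddle point. At the transition state N3-C10 comes to 1.44 Å; it is 1.42 Å in the form it leaves and 1.42 Å in the form it reaches. The angle C4-N3-C10 is 124° in the form it leaves, 122° at the saddle point and 125° in the form it reaches.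

Each edge of the passage then has its own contact. On the edge where C4 faces C12, the closest contact at the transition state is H11···H12 at 1.84 Å. Where C9 passes C1, C5···O2 closes to 2.47 Å at the transition state. The group joined through C9-C5 turns as well.

The energies come last. Gas-phase electronic energy is meant, measured from the starting minimum. The passage demands a climb of 26.6 kcal/mol to the saddle point. The barrier belongs to a single initial conformer. Its partner in this profile is a barrier of 24.8 kcal/mol for the way back. The potential aims to copy ωB97M-V in def2-TZVPD. The second minimum sits 1.8 kcal/mol above the first. Only this passage was computed, not the one that brings C4 past C1.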